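I read the drawing before anything else. One reactant is `C[C:7](=[O:9])O`, the other is `C=[C:5]=[CH:8]C`. In the acid, C7 is the carbonyl carbon. It carries a methyl group, a hydroxyl group and the doubly bonded oxygen O9. In the allene, C5 is the central carbon, held by two cumulated double bonds. On one side of it sits a plain methylene end. On the other side sits C8, which carries one hydrogen and a methyl group.

Now the product, `C=[C:5]1[CH:8](C)[O:9][C:7]1(C)O`. I count the ring: C5, C7, O9, C8. Four atoms, one of them oxygen. The methylene end stays outside the ring, still doubly bonded to C5. The hydroxyl and methyl groups stay on C7.

What has to change? Two new bonds. C7-C5 forms. O9-C8 forms. Two double bonds pay for them. C8-C5 drops to a single bond. C7-O9 drops to a single bond. The four reacting atoms make a ring of four at the saddle point as well.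

What would one expect from the structures alone? The forecaster reasoned that a four-centre closure of two pi systems would have poor orbital overlap. It reasoned that the two new bonds should therefore be unequal at the saddle point. The forecaster argued that the hydroxyl lone pair should make the acid carbonyl a poor electrophile. It thought the allene would be only a middling nucleophile, so it expected a costly climb. On the two bonds, the forecaster held that the central allene carbon should be the natural site for carbon attack, since bonding there would leave an allyl-type fragment with the outer methylene. The forecaster pictured the oxygen having to swing round to a carbon shielded by its methyl group. It expected the carbon-carbon bond to be the further advanced of the two.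

I go to the geometry. The calculation gives lengths of 1.86 Å for C7-C5 and 2.16 Å for O9-C8 at the transition state. On the carbon-carbon distance, the forecast of 1.95 Å for C7-C5 came out 0.09 Å too long, which counts as a hit. On the carbon-oxygen distance, the forecast of 2.25 Å for O9-C8 came out 0.09 Å too long, which counts as a hit.

Lengths of two different kinds of bond are awkward to set side by side. I want bond orders. A word on what they mean here: the bond orders are of Wiberg's kind, in the IAO basis and the charges are IAO charges, at B3LYP-D3(BJ)/def2-SVP on the data set's geometries. On how much each new bond has done: C7-C5 has made 50% of its change in bond order at the transition state, and O9-C8 has made 28% of its change in bond order. On which bond is further along: the blind forecast that C7-C5 would be further along than O9-C8 at the transition state holds: at the transition state, O9-C8 is less advanced than C7-C5. The two old double bonds come next, and the calculation gives a bond order of 1.27 for C8-C5 at the transition state and a bond order of 1.24 for C7-O9. Where does the saddle point stand between the two sides? This is an early transition state.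

How is the charge spread over the four-membered ring? On the carbonyl pair the calculation finds 0.52 e on C7 at the transition state and -0.65 e on O9. On the allene pair it finds -0.12 e on C5 and 0.11 e on C8.

Now the energies. The convention comes in here: the level is B3LYP-D3/TZVP in the gas phase and the energies are given in electronic energy, unless something else is named; a barrier is counted from the separate reactants, each as the data set optimised it on its own. The energies are the RGD1 data set's own, at B3LYP-D3/TZVP; the set assigned the saddle point to this reaction with a trained classifier and reports no path followed from it at a DFT level; bond orders and charges are ours, at B3LYP-D3(BJ)/def2-SVP on the data set's geometries. How high is the climb? The calculation gives a barrier of 54.4 kcal/mol in electronic energy at B3LYP-D3/TZVP in the gas phase (above the separate reactants, each as the data set optimised it on its own). On that height, the blind forecast of 42.0 kcal/mol for the barrier in electronic energy at B3LYP-D3/TZVP in the gas phase (above the separate reactants, each as the data set optimised it on its own) came out 12.4 kcal/mol too low. How do the two sides compare? The calculation gives a reaction energy of 0.0 kcal/mol in electronic energy at B3LYP-D3/TZVP in the gas phase (between the molecules of the two sides, each as the data set optimised it on its own). For the way back, opening the ring again, it gives a reverse barrier of 54.4 kcal/mol in electronic energy at B3LYP-D3/TZVP in the gas phase (above the product as the data set optimised it on its own).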